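Faced with `C/[CH:1]=[CH:6]/[CH:2]=[CH:7]/c1ccccc1.FC[CH:4]=[O:9]>>C[C@@H:1]1[CH:6]=[CH:2][C@H:7](c2ccccc2)[O:9][C@@H:4]1CF`, the forecaster reasoned that the electronic push would come from the carbon chain with the phenyl group.

The step drawn here, read from left to right, is a hetero-Diels-Alder reaction of a diene with a heterodienophile.

Partner A is `C/[CH:1]=[CH:6]/[CH:2]=[CH:7]/c1ccccc1`, which bears C1, C2, C6 and C7, and partner B is `[O:9]=[CH:4]CF`, which bears C4 and O9. In the drawn structures a methyl group stands on C1, a phenyl group on C7 and a fluoromethyl group on C4. C1-C4 and C7-O9 form in this step. C1, C6, C2, C7, O9 and C4 make up the six-membered ring of the product, in which C6-C2 is a double bond.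

The forecaster reasoned that the phenyl group would delocalize positive charge at C7 and that C1 would be the most nucleophilic site of partner A. It reasoned that the inductive pull of the fluoromethyl group would make C4 the most electrophilic site of partner B. The forecaster expected C1-C4 to be well along at the transition state and C7-O9 to trail it. The forecaster argued that oxygen would be a poor partner for C7 until charge transfer was under way. C7-O9 was therefore expected to be clearly the longer of the two forming bonds. An aldehyde with no strong acceptor or catalyst should be a reluctant partner, and the forecaster reasoned that joining two molecules would cost substantial entropy. The forecaster judged that these two costs would set the free-energy barrier. The forecaster concluded that with one bond advanced and the other barely begun the transition state would be central.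

The calculation locates a saddle point with a single imaginary frequency of 546i cm-1, and C1-C4 makes up 78% of the stretching of the two forming bonds in the imaginary mode. The optimised structure there has C1-C4 at 1.96 Å at the transition state; the forecast of 2.05 Å for C1-C4 proved 0.09 Å too long, which counts as a hit. The oxygen end of the ring shows C7-O9 at 2.11 Å; the forecast of 2.55 Å for C7-O9 proved 0.44 Å too long. For comparison, the finished ring has C1-C4 at 1.54 Å at the product end of the path and C7-O9 at 1.43 Å.

Among the frontier orbitals, the calculation places the HOMO of partner A at -5.6 eV at B3LYP-D3(BJ)/def2-SVP and the LUMO of partner B at -1.3 eV at B3LYP-D3(BJ)/def2-SVP. The gap from the HOMO of partner A to the LUMO of partner B at B3LYP-D3(BJ)/def2-SVP, 4.3 eV, is smaller than the gap from the HOMO of partner B to the LUMO of partner A at B3LYP-D3(BJ)/def2-SVP, 6.0 eV. By bond order is meant the Wiberg bond order in the IAO basis, by charge the IAO charge, at B3LYP-D3(BJ)/def2-SVP. Charge moves between the two molecules at the saddle point: partner A has given up 0.26 e of charge at the transition state, and partner B has taken up 0.26 e of charge at the transition state.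

The energies come next, and the setting, unless another is named: free energy (harmonic, 1 atm), ωB97M-V/def2-TZVP//B3LYP-D3(BJ)/def2-SVP, the gas phase, with a barrier measured from the separated molecules. The cost of reshaping the two molecules stands at the start of this account. The electronic distortion energy of partner B at B3LYP-D3(BJ)/def2-SVP in the gas phase, 17.1 kcal/mol, is smaller than that of partner A, 26.1 kcal/mol. Against that cost stands an electronic interaction energy of -27.4 kcal/mol between the two distorted partners at the transition state at B3LYP-D3(BJ)/def2-SVP in the gas phase. The first figure for the climb is a barrier that comes to 15.9 kcal/mol in electronic energy above the separated molecules at B3LYP-D3(BJ)/def2-SVP in the gas phase. The second figure for the climb is a barrier that comes to 37.3 kcal/mol in free energy (harmonic, 1 atm) above the separated molecules at ωB97M-V/def2-TZVP//B3LYP-D3(BJ)/def2-SVP in the gas phase, and the blind forecast of 32.0 kcal/mol for the barrier in free energy (harmonic, 1 atm) above the separated molecules at ωB97M-V/def2-TZVP//B3LYP-D3(BJ)/def2-SVP in the gas phase proved 5.3 kcal/mol too low. Between the two ends of the step stands a reaction energy that comes to -6.1 kcal/mol in free energy (harmonic, 1 atm) between the separate, relaxed molecules of the two sides at ωB97M-V/def2-TZVP//B3LYP-D3(BJ)/def2-SVP in the gas phase.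

How far have the bonds come at the saddle point? The forming pair shows C1-C4 with a bond order of 0.51 at the transition state and C7-O9 with a bond order of 0.30. Within the chain of partner A the calculation has C6-C2 with a bond order of 1.47, C1-C6 with a bond order of 1.32 and C2-C7 with a bond order of 1.40. The aldehyde group of partner B shows C4-O9 with a bond order of 1.40. In terms of progress, C1-C4 has covered 52% of the way to its product bond order, and C7-O9 has covered 32% of the way to its product bond order. The step carries a synchronicity of 0.76 at the transition state. The two forming bonds have made 42% of their change in bond order on average at the transition state. The blind forecast that the transition state would be central holds: this is a central transition state.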